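`O=[N+]([O-])c1ccc([N:5]=[N+:9]=[N-:1])cc1.C1[CH:2]=[CH:8]1>>O=[N+]([O-])c1ccc([N:5]2[N:9]=[N:1][C@H:8]3C[C@@H:2]23)cc1`

`CC(C)(C)[N:5]=[N+:9]=[N-:1].C1[CH:2]=[CH:8]1>>CC(C)(C)[N:5]1[N:9]=[N:1][C@@H:8]2C[C@H:2]12`

The two reactions shown share their class: either one, taken from left to right as drawn, is a 1,3-dipolar cycloaddition of an azide to an alkene.

Same in both the 4-nitrophenyl member and the tert-butyl member: the partner is cyclopropene, a ring of three carbons holding the double bond C2-C8 and a methylene carbon, and the azide chain runs N5, N9, N1, with N9 in the middle. Left-hand side of each reaction: these two separate molecules. Right-hand side of each: one molecule with a core of two fused rings. The new ring has five atoms, N5, N9, N1, C8 and C2, and it shares the C2-C8 edge with the three-membered ring.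

New on the right-hand side, for both members: N5-C2 forms and N1-C8 forms. C2-C8 drops to a single bond, and N5-N9 drops to a single bond. The formal plus on N9 and the formal minus on N1 are gone from the right-hand drawing.

The one thing changed is the group on N5. In the 4-nitrophenyl member, N5 is joined to a carbon of a benzene ring, and the nitro group stands further off, on the ring carbon opposite. In the tert-butyl member, N5 is joined to a carbon that carries three methyl groups. On each side of each reaction the group sits directly on N5, an atom whose bonds change.

The reaction energies compared come from the single level B3LYP-D3(BJ)/def2-SVP, for the gas phase; one definition serves both members: right-hand side less left-hand side, taken between the separate, relaxed molecules of the two sides; the same structures, optimised at B3LYP-D3(BJ)/def2-SVP, are used for both kinds of energy, and the harmonic frequencies come from that level; reaction energies are ranked with their signs, the more negative being the lower, and not ranked at 1.0 kcal/mol or less apart; each free energy is that of ideal gases at 1 atm and 298.15 K; two molecules end as one in both reactions: translation and rotation are given up for vibration, a loss of entropy that the free energy counts and the electronic energy does not.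

In electronic energy the 4-nitrophenyl member shows a reaction energy of -55.3 kcal/mol, the tert-butyl member one of -52.2 kcal/mol; the difference comes to 3.1 kcal/mol, and the lower value belongs to the 4-nitrophenyl member.

Taken in free energy, the reaction energy is -37.5 kcal/mol in the 4-nitrophenyl member's case and -34.4 kcal/mol in the tert-butyl member's; the 4-nitrophenyl member's reaction energy is the lower of the two, by 3.1 kcal/mol.

The difference, the tert-butyl member's reaction energy less the 4-nitrophenyl member's, is what a formal exchange would cost or give: the tert-butyl member's reaction forwards together with the 4-nitrophenyl member's backwards.

Between electronic energy and free energy the shifts in reaction energy are +17.8 kcal/mol for the 4-nitrophenyl member, +17.8 kcal/mol for the tert-butyl member: the difference stays at +3.1 kcal/mol, the same to the tenth.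

For 490 pairs from 505 reactions of the class, 0.4 kcal/mol is the median size of a difference's change, 17.6 kcal/mol that of a reaction energy's shift; in eight pairs out of ten the change is 0.7 kcal/mol or less; a lower member can be named in electronic energy in 350 pairs: in free energy the same member is lower in 320, the other in 1, and the call is too close in 29; this pair was itself counted.

For one more pair from the class, take the difference in free energy to be its value in electronic energy: within 0.7 kcal/mol of that value eight times out of ten; the lower member stays the lower in 320 of 350 pairs that can be ranked; for a single reaction energy the median shift is 17.6 kcal/mol, two times the difference's 0.4 kcal/mol or more; the accuracy of the harmonic treatment is not what these counts test.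

In this pair the difference is the same to the tenth at both settings, within the rule's 0.7 kcal/mol; in electronic energy as in free energy, the lower reaction energy belongs to the 4-nitrophenyl member.

How often such an estimate holds was counted on some computed cases of the class; for further cases it may hold less often.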